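Start at the silicon in `C[SiH:7](C)[O:5]/[CH:9]=[CH:6]\[CH:8]=[N:2]\C(F)F>>C[SiH:7](C)[N:2](C(F)F)/[CH:8]=[CH:6]\[CH:9]=[O:5]`. Si7 carries two methyl groups and a hydrogen, and its bond to O5 is the one that breaks; N2, the nitrogen that takes up the silicon, carries a difluoromethyl group, and its neighbour C8 carries a hydrogen.

As drawn, from left to right, this step is a 1,5-shift of a silyl group from oxygen to nitrogen.

The reactant, `C[SiH:7](C)[O:5]/[CH:9]=[CH:6]\[CH:8]=[N:2]\C(F)F`, is a silyl enol ether and an imine in one molecule: three carbons, C9, C6 and C8, each bearing one hydrogen, link O5 to N2. Its C6-C9 double bond is drawn cis, with O5 and C8 on one side, and across its N2-C8 double bond the difluoromethyl group is drawn trans to C6. The product, `C[SiH:7](C)[N:2](/[CH:8]=[CH:6]\[CH:9]=[O:5])C(F)F`, is an aldehyde with C9 as its carbonyl carbon and a silylated enamine nitrogen at N2, and its C8-C6 double bond is drawn cis, with N2 and C9 on one side. The new bond on the product side is N2-Si7, and the bond that is gone is O5-Si7. C9-O5 rises to a double bond. C6-C9 drops to a single bond. C8-C6 rises to a double bond. N2-C8 drops to a single bond. N2 ends with three single bonds, to Si7, C8 and the difluoromethyl carbon. Neither side has a formal charge.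

The class is one in which one molecule becomes another; energies, geometries and harmonic frequencies alike come from B3LYP-D3(BJ)/def2-SVP, gas phase; each reaction energy is the difference between the reactant and the product, each at its lowest located minimum: what the product side has, less what the reactant side has; 298.15 K, every species an ideal gas at 1 atm. This step's reaction energy is 0.3 kcal/mol in electronic energy and 1.1 kcal/mol in free energy: a correction of +0.8 kcal/mol. +0.5 kcal/mol is the entropy term by itself: with the count of molecules unchanged, translation carries over and rotation nearly so; the remaining +0.3 kcal/mol of the correction comes from zero-point energy and thermal enthalpy. For the 14,077 computed steps of whatever class in which one molecule becomes another, the largest with 26 non-hydrogen atoms, 0.0 kcal/mol is the median correction, and from -1.7 kcal/mol to +2.8 kcal/mol lie four in five; for a step whose class is not counted, that gives: the electronic reaction energy as it stands, margin 2.8 kcal/mol. Within the class, over 66 counted steps, the correction has its median at +1.4 kcal/mol; +0.3 kcal/mol to +2.5 kcal/mol holds four of five; the step told here stands inside that range. The class's rule gives a further step's reaction energy in free energy as its electronic reaction energy plus 1.4 kcal/mol, give or take 1.1 kcal/mol, that range's farthest reach from its median; a margin here is on the correction alone, not on the reaction energy's own accuracy. On this step the coarser rule adds nothing: 0.3 kcal/mol against 1.1 kcal/mol computed, 0.8 kcal/mol apart, inside the coarser rule's margin of 2.8 kcal/mol. With the class's median instead, 0.3 kcal/mol plus 1.4 kcal/mol makes 1.7 kcal/mol, 0.6 kcal/mol away from the computed 1.1 kcal/mol, inside the class's margin of 1.1 kcal/mol; on this step the class's rule is the closer of the two.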